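`c1coc(-c2cc[c:6]([N:4]=[N+:9]=[N-:1])[n:8]c2)n1>>c1coc(-c2cc[c:6]3[n:4][n:9][n:1][n:8]3c2)n1`

`CC(=O)N(C)c1cc[c:6]([N:4]=[N+:9]=[N-:1])[n:8]c1>>CC(=O)N(C)c1cc[c:6]2[n:4][n:9][n:1][n:8]2c1`

The two reactions drawn here belong to one class: read from left to right, each is an azide-tetrazole ring closure.

Both reactions start from the same core: a pyridine ring with an azide chain on C6, the ring carbon bonded to the ring nitrogen N8. The chain runs N4, N9, N1, with N4 bonded to C6 and N1 at the free end. In the oxazol-2-yl member and the acetyl(methyl)amino member alike, the free end N1 bonds to the ring nitrogen, and N8-N1 is the one new bond as drawn. No bond breaks. C6-N4 gains double-bond character as the chain becomes part of a ring.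

One group differs. In the oxazol-2-yl member it is an oxazole ring, joined through its carbon between oxygen and nitrogen. In the acetyl(methyl)amino member it is an amide nitrogen carrying a methyl group and an acetyl group. In both, the group stands on the ring carbon opposite C6, with one ring carbon between it and N8. The carbon that bears it is bonded to neither C6 nor N8, so the group sits further off from the reacting atoms.

Each product is a tetrazole: a new five-membered ring of C6, N4, N9, N1 and N8 that shares C6 and N8 with the pyridine ring, with the group still in its place.

Every barrier below is computed at B3LYP-D3(BJ)/def2-SVP in the gas phase; which barrier is the lower is said only for gaps over 1.0 kcal/mol; the two barriers have the same kind of zero: the reactant at its lowest located minimum; each structure is optimised at B3LYP-D3(BJ)/def2-SVP, and the harmonic frequencies are computed on it at the same level; 298.15 K and 1 atm, ideal gas, are the conditions of the free energies.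

For the oxazol-2-yl member the barrier in electronic energy is 20.8 kcal/mol, for the acetyl(methyl)amino member it is 22.3 kcal/mol, a gap of 1.5 kcal/mol with the oxazol-2-yl member as the lower.

The barriers in free energy are 21.1 kcal/mol for the oxazol-2-yl member and 24.1 kcal/mol for the acetyl(methyl)amino member: the two lie 3.0 kcal/mol apart, and the oxazol-2-yl member has the lower barrier.

From electronic energy to free energy the oxazol-2-yl member's barrier moves by +0.3 kcal/mol and the acetyl(methyl)amino member's by +1.8 kcal/mol; with its sign, as the acetyl(methyl)amino member's barrier less the oxazol-2-yl member's, the gap reads +1.5 kcal/mol and then +3.0 kcal/mol: a move of 1.5 kcal/mol.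

For the 442 pairs counted in this class, which 386 reactions make up, a single barrier moves by a median of 0.3 kcal/mol, the gap of a pair by a median of 0.1 kcal/mol, signs left aside; eight of ten gaps stay within 0.3 kcal/mol; of the 85 pairs whose gap is called in electronic energy, the order in free energy is the same in 82, the reverse in none and too close to call in 3; this pair is one of those counted.

With a further pair of the class in view, the gap in free energy is usually found within 0.3 kcal/mol of the gap in electronic energy; a single barrier is another matter: its median move, 0.3 kcal/mol, is at least twice the gap's, 0.1 kcal/mol; how true the harmonic treatment is lies outside these numbers.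

This pair's own move of the gap, 1.5 kcal/mol, lies beyond the 0.3 kcal/mol that covers eight cases of ten; the order of the two holds, with the oxazol-2-yl member the lower in electronic energy as in free energy.

How often such an estimate holds was counted on some computed cases of the class; for further cases it may hold less often.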